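The bonds to make, reading `Clc1ccc([N:9]=[N+:3]=[N-:2])cc1.O=C[CH:7]=[CH2:8]>>O=C[C@@H:7]1[N:9](c2ccc(Cl)cc2)[N:3]=[N:2][CH2:8]1`: N9-C7 and N2-C8 are the new bonds, and no bond is drawn as breaking. N9 carries the chlorophenyl ring and C7 the aldehyde group; C8 is the methylene end of the alkene and N2 the terminal azide nitrogen. As drawn, C7-C8 drops to a single bond, and N9-N3 drops to a single bond. The ring in the product has five atoms: C7, N9, N3, N2 and C8.

The step drawn here, read from left to right, is a 1,3-dipolar cycloaddition of an azide to an alkene.

Questions for later me: how high is this step? Which number counts as its barrier, given one saddle point and several ways of quoting it? How far apart do the kinds of energy put it, what do other levels make of the same geometries, and what does a continuum solvent do?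

Convention, so I can't mix things up: the level is ωB97M-V/def2-TZVP//B3LYP-D3(BJ)/def2-SVP in the gas phase, the energies are given in electronic energy and a barrier is counted from the separated molecules, unless something else is named. For the saddle point itself, the calculation gives an 18.2 kcal/mol barrier in electronic energy above the separated molecules at ωB97M-V/def2-TZVP//B3LYP-D3(BJ)/def2-SVP in the gas phase.

Now the ladder of energy kinds. Next in line comes a 19.4 kcal/mol barrier in electronic energy with zero-point energy above the separated molecules at ωB97M-V/def2-TZVP//B3LYP-D3(BJ)/def2-SVP in the gas phase. After that stands an 18.7 kcal/mol barrier in enthalpy above the separated molecules at ωB97M-V/def2-TZVP//B3LYP-D3(BJ)/def2-SVP in the gas phase.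

The free energy of activation is the free-energy gap between the saddle point and the reactants in their chosen standard state at a given temperature. Here the calculation has a 31.8 kcal/mol barrier in free energy (harmonic, 1 atm) above the separated molecules at ωB97M-V/def2-TZVP//B3LYP-D3(BJ)/def2-SVP in the gas phase. Swapping the treatment of the low modes brings a 32.6 kcal/mol barrier in free energy (low modes after Grimme, 1 atm) above the separated molecules at ωB97M-V/def2-TZVP//B3LYP-D3(BJ)/def2-SVP in the gas phase. Changing the standard state brings a 29.9 kcal/mol barrier in free energy (harmonic, 1 M) above the separated molecules at ωB97M-V/def2-TZVP//B3LYP-D3(BJ)/def2-SVP in the gas phase. With both changes, the step has a 30.7 kcal/mol barrier in free energy (low modes after Grimme, 1 M) above the separated molecules at ωB97M-V/def2-TZVP//B3LYP-D3(BJ)/def2-SVP in the gas phase.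

Next, the levels, side by side: with the saddle point and the minima on both sides kept as optimised at B3LYP-D3(BJ)/def2-SVP, the barrier in electronic energy above the separated molecules in the gas phase comes to 11.4 kcal/mol at B3LYP-D3(BJ)/def2-SVP, 17.1 kcal/mol at M06-2X/6-311+G(d,p), 20.2 kcal/mol at M06-2X/def2-TZVP, 15.8 kcal/mol at ωB97X-D/def2-SVP and 18.2 kcal/mol at ωB97M-V/def2-TZVP.

One at a time, with B3LYP-D3(BJ)/def2-SVP as the reference, M06-2X/6-311+G(d,p)//B3LYP-D3(BJ)/def2-SVP gives a barrier, counted from the separated molecules, that is 5.7 kcal/mol higher, in electronic energy in the gas phase. Likewise, with B3LYP-D3(BJ)/def2-SVP as the reference, M06-2X/def2-TZVP//B3LYP-D3(BJ)/def2-SVP gives a barrier, counted from the separated molecules, that is 8.8 kcal/mol higher, in electronic energy in the gas phase. And with B3LYP-D3(BJ)/def2-SVP as the reference, ωB97X-D/def2-SVP//B3LYP-D3(BJ)/def2-SVP gives a barrier, counted from the separated molecules, that is 4.4 kcal/mol higher, in electronic energy in the gas phase.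

The continuum solvent models come last, one by one. To start with, the barrier, counted from the separated molecules, rises by 1.4 kcal/mol on the way from the gas phase into a conductor-like polarizable continuum model of acetonitrile, at B3LYP-D3(BJ)/def2-SVP, in electronic energy. With the second model, the barrier, counted from the separated molecules, moves by 0.2 kcal/mol on the way from the gas phase into the SMD (solvation model based on density) continuum model of acetonitrile, at B3LYP-D3(BJ)/def2-SVP, in electronic energy: the two values count as about the same. For the third, the barrier, counted from the separated molecules, moves by 0.8 kcal/mol on the way from the gas phase into a conductor-like polarizable continuum model of toluene, at B3LYP-D3(BJ)/def2-SVP, in electronic energy: the two values count as about the same. For the fourth, the barrier, counted from the separated molecules, moves by 0.4 kcal/mol on the way from the gas phase into the SMD (solvation model based on density) continuum model of toluene, at B3LYP-D3(BJ)/def2-SVP, in electronic energy: the two values count as about the same.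

Where does the step lead?

The step shows a -18.3 kcal/mol reaction energy in electronic energy between the minima at the two ends of the path at B3LYP-D3(BJ)/def2-SVP in the gas phase.

It ends on a -23.6 kcal/mol reaction energy in electronic energy between the minima at the two ends of the path at ωB97M-V/def2-TZVP//B3LYP-D3(BJ)/def2-SVP in the gas phase.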